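A: The step as drawn: `C[N:4](O)[C@@H:3](O)[C@@H:7](N)[OH:1]>>C[N:4](O)[C@@H:7](N)[CH:3](O)[OH:1]`. The forecaster pictured a double shift, with N4 and O1 trading places across the central carbon-carbon bond.

B: What would that cost?

A: The forecaster reasoned that both carbon-heteroatom bonds would have to stretch at once, in a ring of four atoms with poor overlap of the lone pairs. The forecaster thought the donor groups on the carbons would give some relief, but it judged that nitrogen would migrate poorly and oxygen would bridge poorly.

B: Where would the saddle point lie along the path?

A: The forecaster judged that reactant and product should be close in stability. It reasoned that nothing would pull the transition state toward either end, and it concluded that the transition state would be central.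

B: And the two bonds that break?

A: The forecaster expected both stretched at the saddle point, with C3-N4 the longer of the two. It reasoned that this bond would be the longer one at the outset too.

B: Then to the calculation. What does it give for C7-O1?

A: The calculation gives C7-O1 measuring 1.41 Å at the reactant end of the path and C7-O1 measuring 2.00 Å at the transition state. The forecast of 2.02 Å for C7-O1 came out 0.02 Å too long, which counts as a hit.

B: And C3-N4?

A: Here the optimised structures have C3-N4 measuring 1.47 Å at the reactant end of the path and C3-N4 measuring 2.24 Å at the transition state. The forecast of 2.12 Å for C3-N4 came out 0.12 Å too short, which counts as a hit.

B: What of the two bonds that form?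

A: The saddle point has C3-O1 measuring 1.82 Å and C7-N4 measuring 2.44 Å. Next comes C3-O1 measuring 1.39 Å at the product end of the path and C7-N4 measuring 1.49 Å. By bond order is meant the Wiberg bond order in the IAO basis, by charge the IAO charge, at B3LYP-D3(BJ)/def2-SVP.

B: How far has each bond come, then?

A: Take the pair that breaks. C7-O1 stands at 71% of its change in bond order at the transition state, and C3-N4 stands at 73% of its change in bond order. For the pair that forms, C3-O1 stands at 43% of its change in bond order, and C7-N4 stands at 10% of its change in bond order. The four forming and breaking bonds have made 49% of their change in bond order on average. The blind forecast that the transition state would be central holds: the transition state is central.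

B: What carries the motion across the saddle point?

A: The optimised structure has a single imaginary frequency of 718i cm-1. C3-N4 makes up 42% of the stretching of the four forming and breaking bonds in the imaginary mode, and C3-O1 makes up 39% of the stretching of the four forming and breaking bonds in the imaginary mode. C7-O1 makes up 13% of the stretching of the four forming and breaking bonds in the imaginary mode, and C7-N4 makes up 6% of the stretching of the four forming and breaking bonds in the imaginary mode.

B: And the charge on the two atoms that move?

A: For the nitrogen the calculation has -0.11 e on N4 at the reactant end of the path and -0.38 e on N4 at the transition state. For the oxygen the values are -0.56 e on O1 at the reactant end of the path and -0.65 e on O1 at the transition state.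

B: That leaves the energy. How high is the climb?

A: What follows is electronic energy at ωB97M-V/def2-TZVP on geometries from B3LYP-D3(BJ)/def2-SVP in the gas phase wherever nothing else is named, with each barrier counted from the minimum at the reactant end of the path. The step carries a reaction energy in electronic energy between the minima at the two ends of the path at ωB97M-V/def2-TZVP//B3LYP-D3(BJ)/def2-SVP in the gas phase that comes to 3.3 kcal/mol. At this level the step is somewhat more uphill than the forecaster's guess of close stability suggested. In the calculation the climb comes out as a barrier of 89.5 kcal/mol in electronic energy above the minimum at the reactant end of the path at ωB97M-V/def2-TZVP//B3LYP-D3(BJ)/def2-SVP in the gas phase. The blind forecast of 57.0 kcal/mol for the barrier in electronic energy above the minimum at the reactant end of the path at ωB97M-V/def2-TZVP//B3LYP-D3(BJ)/def2-SVP in the gas phase came out 32.5 kcal/mol too low.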